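The forecaster thought at once of an alkyl group that would shift from a positively charged nitrogen onto the carbanion next to it. The drawn reactant is `C[C-:6]1N[N@H+:8]1[CH2:1]C`, a three-membered ring of one carbon and two nitrogens. C6 carries the formal negative charge and a methyl group. N8 carries the formal positive charge, one hydrogen and the ethyl group, whose methylene carbon is C1. The product is `C[C:6]1([CH2:1]C)N[NH:8]1`, with the same ring and no formal charges, and with C6 now holding both methyl and ethyl. Two bonds change between the two drawings. C1-N8 breaks. C6-C1 forms. With C6 and N8 bonded to each other in the ring, the three reacting atoms make a triangle at the saddle point.

The forecaster reasoned that the step would release a good deal of energy, since both formal charges would be removed. It mistakenly pictured the saturated carbon shifting with its bonding pair, though that pair formally stays on N8, and it reasoned that the shift over only two centres would be geometrically awkward and electronically unfavourable, so it expected a real barrier all the same. The forecaster thought the small ring would help somewhat, and it thought the carbanion could reach for the migrating carbon while the old bond was still largely intact. The methyl group on the carbanion carbon was expected to take the barrier down a touch. For the geometry, the forecaster pictured the migrating carbon bridging the two ring atoms, and it expected the old bond to be stretched beyond a normal single bond with the new one still long. Weighing the energy release against the difficulty of the shift, the forecaster judged that the transition state would be central.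

Now to what the calculation gives, geometry before energy. The triangle at the saddle point shows lengths of 2.04 Å for C6-C1 and 1.87 Å for C1-N8 at the transition state. A word on terms: by bond order is meant the Wiberg bond order in the IAO basis, by charge the IAO charge, at B3LYP-D3(BJ)/def2-SVP on the data set's geometries. The calculation gives a C6-C1 bond order of 0.44 at the transition state and a C1-N8 bond order of 0.48. On how far each has come: C6-C1 stands at 44% of its change in bond order, and C1-N8 stands at 51% of its change in bond order. As for the pair, on average the two forming and breaking bonds stand at 47% of their change in bond order, and the calculation gives a synchronicity of 0.92 at the transition state. The three atoms of the triangle carry a charge of -0.05 e on C6 at the transition state, a charge of -0.11 e on C1 and a charge of -0.29 e on N8.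

For the energies a convention is needed: barriers are counted from the reactant as the data set optimised it on its own; unless something else is named they are given in electronic energy, in the gas phase, at B3LYP-D3/TZVP. The energies are the RGD1 data set's own, at B3LYP-D3/TZVP; the set assigned the saddle point to this reaction with a trained classifier and reports no path followed from it at a DFT level; bond orders and charges are ours, at B3LYP-D3(BJ)/def2-SVP on the data set's geometries. The calculation gives a 56.0 kcal/mol barrier in electronic energy at B3LYP-D3/TZVP in the gas phase (above the reactant as the data set optimised it on its own). Between the two sides it gives a reaction energy of -60.0 kcal/mol in electronic energy at B3LYP-D3/TZVP in the gas phase (between the molecules of the two sides, each as the data set optimised it on its own). For the way back it gives a 116.0 kcal/mol reverse barrier in electronic energy at B3LYP-D3/TZVP in the gas phase (above the product as the data set optimised it on its own).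

That leaves the verdicts, item by item. On the position of the saddle point: the blind forecast that the transition state would be central holds: the saddle point is central. On the new bond: the blind forecast of 2.25 Å for C6-C1 at the transition state came out 0.21 Å too long. On the old bond: the forecast of 2.05 Å for C1-N8 came out 0.18 Å too long. On the height of the climb: the blind forecast of 23.0 kcal/mol for the barrier in electronic energy at B3LYP-D3/TZVP in the gas phase (above the reactant as the data set optimised it on its own) came out 33.0 kcal/mol too low.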